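`C[C:4]1=[CH:7][S:2][C@H:1]1c1cccnc1>>C/[C:4]([CH:7]=[S:2])=[CH:1]\c1cccnc1`

`CC(C)O[C@@H:1]1[C:4](C)=[CH:7][S:2]1>>CC(C)O/[CH:1]=[C:4](\C)[CH:7]=[S:2]`

The pair shown is made of two reactions of a single class: from left to right as drawn, a four-electron ring opening of a 2H-thiete each time.

The 3-pyridyl member and the isopropoxy member share one frame on the left-hand side: a four-membered ring of one sulfur atom and three carbon atoms, with one double bond inside it. Read around the ring, the atoms are C1, S2, C7 and C4, and the ring double bond joins C4 to C7. On the right-hand side of each member the ring is gone: an open chain stands there, with S2 at its end, bonded to C7 alone. The bond changes are the same for both members. The S2-C1 bond breaks. S2-C7 rises to a double bond, C4-C1 rises to a double bond, and C7-C4 drops to a single bond. The one group that is changed stands on C1: the 3-pyridyl group, bonded through a carbon atom of its ring, in the 3-pyridyl member, and the isopropoxy group, bonded through its oxygen atom, in the isopropoxy member. On each side of each reaction the group therefore sits directly on an atom whose bonds change: on the left-hand side on the ring carbon bonded to S2, on the right-hand side on the doubly bonded chain carbon C1.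

The structures of reactants and products were optimised once, at B3LYP-D3(BJ)/def2-SVP, and their harmonic frequencies come from that level too; which member has the lower, that is the more negative, reaction energy is said only for differences above 1.0 kcal/mol; one definition serves both members: right-hand side less left-hand side, taken between the reactant and the product, each at its lowest located minimum; the four reaction energies are computed at B3LYP-D3(BJ)/def2-SVP for the gas phase; zero-point correction means adding, for each molecule, the energy that its harmonic vibrations keep at absolute zero.

In electronic energy the 3-pyridyl member shows a reaction energy of -10.2 kcal/mol, the isopropoxy member one of -15.8 kcal/mol; the isopropoxy member's reaction energy is the lower of the two, by 5.6 kcal/mol.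

Taken in the zero-point-corrected energy, the reaction energy is -9.8 kcal/mol in the 3-pyridyl member's case and -15.7 kcal/mol in the isopropoxy member's; the isopropoxy member's reaction energy is the lower of the two, by 5.9 kcal/mol.

The isopropoxy member's reaction energy less the 3-pyridyl member's equals the energy of an exchange on paper, in which the isopropoxy member's reaction runs forwards and the 3-pyridyl member's backwards.

The shifts from electronic energy to the zero-point-corrected energy are +0.4 kcal/mol (the 3-pyridyl member) and +0.1 kcal/mol (the isopropoxy member); the difference was -5.6 kcal/mol and becomes -5.9 kcal/mol: a change of 0.3 kcal/mol.

Within the class (35 counted pairs from 31 reactions), by size, reaction energies shift by 0.1 kcal/mol in the median and differences change by 0.2 kcal/mol; eight in ten differences change by no more than 0.3 kcal/mol; 26 pairs can be ranked in electronic energy, and in the zero-point-corrected energy the ranking is unchanged in 26, reversed in none and lost, as too close, in none; this pair was itself counted.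

If a further pair from the class is to be judged, the difference in electronic energy is kept as the estimate in the zero-point-corrected energy, with 0.3 kcal/mol either way covering eight cases out of ten; the lower member stays the lower in 26 of 26 pairs that can be ranked; single reaction energies are shifted no more than differences in this class: 0.1 kcal/mol against 0.2 kcal/mol in the median; whether the harmonic treatment is right in itself, these counts do not say.

This pair's own difference changes by 0.3 kcal/mol between the two settings, within the rule's 0.3 kcal/mol; and the isopropoxy member keeps the lower reaction energy from electronic energy to the zero-point-corrected energy.

How often such an estimate holds was counted on some computed cases of the class; for further cases it may hold less often.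

B3LYP-D3(BJ)/def2-SVP puts the electronic reaction energies too low: on the same geometries ωB97M-V/def2-TZVP gives -2.6 kcal/mol for the 3-pyridyl member and -9.6 kcal/mol for the isopropoxy member.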